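How far along its path does the saddle point of this step between two ketenes lie, and does it go with its class?

Begin at the reactant end of the path, before any bond has started to change. Two separate molecules meet there, and the whole change is written `C=[C:1]=[O:3].CC(C)(C)[CH:5]=[C:8]=O>>C=[C:1]1[O:3][C:8](=O)[C@@H:5]1C(C)(C)C`. As drawn, from left to right, this step is a [2+2] cycloaddition of two ketenes to a 4-alkylidene beta-lactone (the diketene type).

Take the two molecules one at a time. The left-hand one is the parent ketene: a methylene end doubly bonded to C1, and C1 doubly bonded to O3. C1 stands between two double bonds and carries no hydrogen. The right-hand one is a ketene as well, with a chain of two double bonds running from C5 through C8 to an oxygen that carries no label. C5 bears one hydrogen and a tert-butyl group, and C8 bears nothing beyond its two double bonds.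

Now read across the arrow. Two bonds form. C5-C1 joins the carbon bearing the tert-butyl group to the central carbon of the parent ketene. C8-O3 joins the central carbon of the substituted ketene to the oxygen of the parent ketene. C5-C8 drops to a single bond, and C1-O3 drops to a single bond. The methylene end keeps its double bond to C1, and the unlabelled oxygen keeps its double bond to C8.

The product holds a four-membered ring of three carbons and one oxygen. Walking round it from C1, one meets O3, then C8, then C5, and then C1 again. C1 carries the methylene group outside the ring. O3 is the ring oxygen, and C8 is the carbonyl carbon of the lactone. C5 still bears its hydrogen and its tert-butyl group, and it now has four different groups on it, which makes it a stereocentre, drawn in one configuration. The tert-butyl group thus stands on a reacting carbon, right next to C8 and to C1. The two new bonds are the ones to watch from the reactant end through the saddle point to the product.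

Energies are electronic, at B3LYP-D3(BJ)/def2-SVP in the gas phase, counted from the complex of the two partners; how far a bond has come means the share made of its change in Wiberg bond order between the path's two ends. The barrier comes to 24.3 kcal/mol, the reaction energy to -25.6 kcal/mol. The saddle point in numbers: C5-C1 1.80 Å (bond order 0.57) and C8-O3 2.32 Å (bond order 0.15). On the mean the two forming bonds have come 36% of their way at the saddle point; the 251 steps of its class computed alike show a median of 33%, eight of ten between 26% and 44%: this step lies inside that span. Halved at the median of their reaction energies, -30.8 kcal/mol, these steps show a median of 28% at the saddle points of the more downhill half and of 39% in the other half: in this class the bonds have come less far at the saddle points of the more downhill steps; this step is of the less downhill half. From class to class: of the 87 classes computed alike, the third whose median reaction energies are the most downhill (-107.9 kcal/mol to -31.5 kcal/mol) has its classes' saddle points at a median of 27%, the middle third 39%, the third at the uphill end (-9.5 kcal/mol to +39.7 kcal/mol) 51%; this step's class, at -30.8 kcal/mol, is of the middle third; for related steps textbooks know this direction, the more downhill the earlier the saddle point, as the Hammond postulate. In 97 of every 100 steps of this step's class the bond that stands in C5-C1's place is further along at the saddle point than the one in C8-O3's, in 0 the other way round; in 3 the two are level or no call can be made; in this step C5-C1 is the further along. Eight of ten or more of the steps of this step's class keep within 11 points of its median; allow for as much on a next step of the class; less far the more downhill that next step is.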